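`C=C/[CH:2]=[N+:6](/C)[CH2-:1].C/[CH:3]=[CH:8]/CC#N`

One group is swapped between these two reactions, and it sits on C2 of the dipole: a vinyl group in `C=C/[CH:2]=[N+:6](/C)[CH2-:1]`, an acetyl group in `C/[N+:6]([CH2-:1])=[CH:2]/[C:5](C)=O`, joined to C2 through C5. Everything else on the drawing stays put. Both dipoles carry a methyl group on the positive nitrogen N6 and a negative methylene end at C1, and both meet the same alkene, `C/[CH:3]=[CH:8]/CC#N`, with a methyl group on C3 and a cyanomethyl group on C8. The vinyl reaction as drawn is `C=C/[CH:2]=[N+:6](/C)[CH2-:1].C/[CH:3]=[CH:8]/CC#N>>C=C[C@@H:2]1[N:6](C)[CH2:1][C@H:3](C)[C@H:8]1CC#N`, and the acetyl reaction is `C/[N+:6]([CH2-:1])=[CH:2]/[C:5](C)=O.C/[CH:3]=[CH:8]/CC#N>>C[N:6]1[CH2:1][C@@H:3](C)[C@H:8](CC#N)[C@H:2]1[C:5](C)=O`.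

Two bonds form: C2-C8 and C1-C3. They close a ring of five atoms, C2, N6, C1, C3 and C8, and the alkene bond C8-C3 drops to a single bond, as does the dipole's double bond C2-N6. The swapped group is right at the action: C2 is itself an atom that gains a bond. That leaves me with plain questions. How high is the barrier with each group on C2? What does each transition state look like at the new bond on C2, and at the new bond at the other end of the dipole? Where does each reaction end up?

Start with the barrier. What follows is electronic energy at ωB97M-V/def2-TZVP on geometries from B3LYP-D3(BJ)/def2-SVP in the gas phase, with each barrier counted from the separated molecules, wherever nothing else is named. Going from the vinyl member to the acetyl member raises the barrier in electronic energy above the separated molecules at ωB97M-V/def2-TZVP//B3LYP-D3(BJ)/def2-SVP in the gas phase by 3.6 kcal/mol, from 1.7 kcal/mol to 5.3 kcal/mol.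

Now the transition states, one member at a time. The vinyl member goes through an exo transition state, named by the methyl group on the alkene. The acetyl member has an exo, s-cis transition state, with the oxygen of the carbonyl group on the same side of its bond to C2 as the double bond C2-N6.

I go to C2-C8 next, the new bond on the atom that carries the swapped group. Then comes C1-C3, the new bond at the methylene end. How much of each has been made at the transition state in the two members, and how evenly do they form? By bond order is meant the Wiberg bond order in the IAO basis, at B3LYP-D3(BJ)/def2-SVP. The two members are about the same in the mean share of their change in bond order that the two forming bonds have made, the share of its change in bond order that C2-C8 has made, the share of its change in bond order that C1-C3 has made and the synchronicity, all at the transition state. As for its place along the path, the transition state is early in both members.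

Then the finished rings. The reaction energy in electronic energy between the separate, relaxed molecules of the two sides at ωB97M-V/def2-TZVP//B3LYP-D3(BJ)/def2-SVP in the gas phase for the vinyl member, -69.4 kcal/mol, is lower than that for the acetyl member, -57.0 kcal/mol.

A last look goes to the two barriers, this time from the method that produced the geometries. The barrier in electronic energy above the separated molecules at B3LYP-D3(BJ)/def2-SVP in the gas phase for the acetyl member, 0.5 kcal/mol, is higher than that for the vinyl member, -1.6 kcal/mol.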